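I start with what the forecaster had. It had the structures, the bonds that change, the level and the medium. It had no number from the calculation. The step, as drawn: `O=[N+]([O-])c1ccc(/[CH:7]=[CH:2]\[CH2:8][O:5][CH:4]=[CH2:3])cc1>>O=[N+]([O-])c1ccc([C@@H:7]([CH2:3][CH:4]=[O:5])[CH:2]=[CH2:8])cc1`. The step drawn here, read from left to right, is a Claisen-type [3,3]-sigmatropic rearrangement of an allyl vinyl or allyl aryl ether, sulfide or amine.

I read the drawing atom by atom. C3 and C4 are the vinyl group on O5. O5 is joined to C8, C8 to C2, and C2 is double-bonded to C7. The alkene C2-C7 is drawn cis. C7 carries a benzene ring, and a nitro group stands para on that ring. C3-C7 forms. O5-C8 breaks. C4-O5 rises to a double bond, and so does C8-C2. C3-C4 drops to a single bond, and so does C2-C7. The six atoms C3, C4, O5, C8, C2 and C7 make up the reacting ring. In the product C7 bears the ring, a new vinyl group and the chain to the aldehyde.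

Now the forecaster's reasoning, which I keep short. The forecaster reasoned that the conjugation between the alkene and the nitrophenyl ring would be given up at C7. The forecaster argued that the nitro group would make the conjugated reactant somewhat more stable, so the barrier should sit above that of the parent ether. The cis alkene should force the aryl group into a pseudoaxial position in the chair, and that should push the barrier up further. The forecaster thought the aryl group could delocalize the partial charge and radical character at C7, but it judged that this would not lower the barrier greatly. The forecaster assumed that counting from an extended, conjugated reactant would add a little more. The forecaster pictured the carbon-oxygen bond already lengthening and the new carbon-carbon bond still partly formed. The forecaster concluded with a value for the barrier and a length each for C3-C7 and O5-C8. It expected a central transition state.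

I turn to the energy now. What follows is free energy (low modes after Grimme, 1 M) at ωB97M-V/def2-TZVP on geometries from B3LYP-D3(BJ)/def2-SVP in the gas phase, with each barrier counted from the reactant at its lowest located minimum, wherever nothing else is named. The calculation gives a 35.1 kcal/mol barrier above the reactant at its lowest located minimum, in free energy (low modes after Grimme, 1 M) at ωB97M-V/def2-TZVP//B3LYP-D3(BJ)/def2-SVP in the gas phase. The blind forecast of 29.5 kcal/mol for the barrier in free energy (low modes after Grimme, 1 M) above the reactant at its lowest located minimum at ωB97M-V/def2-TZVP//B3LYP-D3(BJ)/def2-SVP in the gas phase proved 5.6 kcal/mol too low. Next comes a -17.0 kcal/mol reaction energy between the reactant and the product, each at its lowest located minimum, in free energy (low modes after Grimme, 1 M) at ωB97M-V/def2-TZVP//B3LYP-D3(BJ)/def2-SVP in the gas phase.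

I check the saddle point. It has a single imaginary frequency of 402i cm-1.

I take the new bond. I set two values side by side: C3-C7 at 1.55 Å at the product end of the path and C3-C7 at 2.40 Å at the transition state. The forecast of 2.30 Å for C3-C7 proved 0.10 Å too short, which counts as a hit.

Now the bond that breaks. The optimised structure has O5-C8 at 1.42 Å at the reactant end of the path and O5-C8 at 1.97 Å at the transition state. The forecast of 2.00 Å for O5-C8 proved 0.03 Å too long, which counts as a hit.

My final question: how far have the bonds come at the saddle point? Charges are IAO charges and bond orders are Wiberg bond orders in the IAO basis, at B3LYP-D3(BJ)/def2-SVP. I see C3-C7 with a bond order of 0.29 at the transition state and O5-C8 with a bond order of 0.39. On the vinyl side stand C4-O5 with a bond order of 1.42 and C3-C4 with a bond order of 1.50. On the allyl side stand C8-C2 with a bond order of 1.43 and C2-C7 with a bond order of 1.46. C3-C7 has made 30% of its change in bond order, and O5-C8 has made 59% of its change in bond order. The two forming and breaking bonds have made 45% of their change in bond order on average. The blind forecast that the transition state would be central holds: this is a central transition state.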